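`COc1ccc([C:10]2=[CH:2][C@@H:6]3[O:1][C:7](=O)[C@@:3]2(F)[CH:4]=[CH:8]3)cc1>>O=[C:7]=[O:1].COc1ccc(-[c:10]2[c:3](F)[cH:4][cH:8][cH:6][cH:2]2)cc1`

`CC(C)(C)[C:10]1=[CH:2][C@H:6]2[O:1][C:7](=O)[C@:3]1(F)[CH:4]=[CH:8]2>>O=[C:7]=[O:1].CC(C)(C)[c:10]1[c:3](F)[cH:4][cH:8][cH:6][cH:2]1`

Read from left to right, both reactions drawn here are of one class: each is a retro-Diels-Alder loss of carbon dioxide from the bicyclic adduct of a 2-pyrone and an alkyne.

Handedness aside, one thing differs between the two structures: the group on C10, a 4-methoxyphenyl ring in the 4-methoxyphenyl member and a tert-butyl group in the tert-butyl member. The bicyclic cores are drawn as mirror images, which does not affect the barriers; everything else in the drawings is shared, labels included, so one description does for both.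

Each reactant is a bicyclic lactone with bridgehead carbons C3 and C6. Three two-atom bridges join them: the alkene C10-C2, the alkene C4-C8, and the lactone unit C7-O1, with C7 carrying the carbonyl oxygen. Any two bridges close a six-membered ring. C3 carries the fluorine, C6 a hydrogen.

Two bonds break, C3-C7 and C6-O1, and no bond forms between atoms that were apart. That cuts out the lactone bridge: C7, its carbonyl oxygen and O1 come away as carbon dioxide, and O1-C7 gains double-bond character. The six carbons that stay, C3, C10, C2, C6, C8 and C4 in ring sequence, make up a benzene ring.

Note for later: C10 is on neither breaking bond. It is bonded to C3, which loses its bond to C7, so the changed group sits next to a reacting atom.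

Besides carbon dioxide, the 4-methoxyphenyl member gives a fluorobiphenyl, its two rings joined through C10, with the fluorine on C3 and the methoxy group on the other ring. The tert-butyl member gives a fluorobenzene with the tert-butyl group on C10, the neighbour of the fluorine-bearing C3.

One set of geometries, from B3LYP-D3(BJ)/def2-SVP, serves both levels; no lower barrier is named where the two lie within 1.0 kcal/mol; electronic energy and the gas phase apply to every barrier here; either member's barrier starts from the reactant at its lowest located minimum.

At B3LYP/def2-SVP the calculation gives 12.4 kcal/mol for the 4-methoxyphenyl member and 13.5 kcal/mol for the tert-butyl member; the gap is 1.1 kcal/mol, and the lower barrier is the 4-methoxyphenyl member's.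

For the 4-methoxyphenyl member the barrier at B3LYP-D3(BJ)/def2-SVP is 11.8 kcal/mol, for the tert-butyl member it is 13.0 kcal/mol; between the two lies a gap of 1.2 kcal/mol, the 4-methoxyphenyl member being the lower.

From B3LYP/def2-SVP to B3LYP-D3(BJ)/def2-SVP the 4-methoxyphenyl member's barrier moves by -0.6 kcal/mol and the tert-butyl member's by -0.5 kcal/mol: the gap (the tert-butyl member's barrier less the 4-methoxyphenyl member's) goes from +1.1 kcal/mol to +1.2 kcal/mol and so moves by 0.1 kcal/mol.

Among 329 counted pairs that 247 reactions of the class form, barriers move by 0.3 kcal/mol in the median, gaps by 0.1 kcal/mol, each taken without its sign; in eight of ten pairs the gap moves by 0.3 kcal/mol at most; taken over the 126 pairs whose gap is called at B3LYP/def2-SVP: the same order at B3LYP-D3(BJ)/def2-SVP in 116, the other order in none, too close to call in 10; this pair is among those counted.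

Where a further pair of the class comes in, the gap at B3LYP/def2-SVP carries over to B3LYP-D3(BJ)/def2-SVP as it is, within 0.3 kcal/mol in eight cases of ten; against a gap's 0.1 kcal/mol, a barrier's own median move is 0.3 kcal/mol: twice as much or more; none of these numbers says how accurate either level is.

This pair's own move of the gap, 0.1 kcal/mol, lies within the 0.3 kcal/mol that covers eight cases of ten; and the order stands: the lower barrier is the 4-methoxyphenyl member's at B3LYP/def2-SVP and at B3LYP-D3(BJ)/def2-SVP.

How often such an estimate holds was counted on some computed cases of the class; for further cases it may hold less often.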